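One bond has to be made in `CCC[C:1](/[CH:7]=[CH:4]\[CH:8]=[CH2:9])=[C:6]=O>>CCC[C:1]1=[CH:7][CH:4]=[CH:8][CH2:9][C:6]1=O`, and it is C6-C9, between the ketene carbon and the methylene end of the chain. Nothing has to be broken outright: the remaining changes are changes of order, in which C6-C1 drops to a single bond, C7-C4 drops to a single bond, C8-C9 drops to a single bond, C1-C7 rises to a double bond and C4-C8 rises to a double bond. As drawn, from left to right, this step is a six-electron ring closure of a dienylketene to a cyclohexa-2,4-dienone.

The reactant, `[CH2:9]=[CH:8]/[CH:4]=[CH:7]\[C:1](=[C:6]=O)CCC`, is an open chain that ends on one side in the ketene unit, in which C1 is doubly bonded to C6 and C6 is doubly bonded to oxygen. C1 bears a propyl group and the dienyl chain, and it carries no hydrogen. C6 bears nothing beyond C1 and the oxygen. The chain runs from C1 through C7, C4 and C8 to C9, with double bonds between C7 and C4 and between C8 and C9. C7, C4 and C8 each carry one hydrogen, and C9 is a methylene end with two. As drawn, C1 and C8 stand cis across the double bond between C7 and C4. The propyl group is the one substituent on these five chain carbons; every other position on them holds hydrogen.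

The product, `CCC[C:1]1=[CH:7][CH:4]=[CH:8][CH2:9][C:6]1=O`, is a ring of six atoms, all of them carbon, with a ketone carbonyl in it. Read round by labels from the carbonyl carbon, C6 is bonded to C1 and to C9. C1 carries the propyl group and is doubly bonded to C7, C7 is singly bonded to C4, C4 is doubly bonded to C8, and C8 is singly bonded to the methylene carbon C9, which closes the circuit on C6. The carbon-oxygen double bond at C6 stands in both structures, the propyl group stays on C1, and every hydrogen stays on its carbon. The new bond joins the carbon that bears the oxygen to the methylene carbon, and C1, with its propyl group, stands next to C6 in the ring.

Counted from the minimum at the reactant end of the path, the energies are electronic, at B3LYP-D3(BJ)/def2-SVP in the gas phase; how far a bond has come is measured by the share made of its change in Wiberg bond order from end to end of the path. 5.7 kcal/mol up to the saddle point, -33.2 kcal/mol from end to end of the path. The saddle point in numbers: C6-C9 2.26 Å (bond order 0.26). The forming bond has come 25% of its way at the saddle point; the 94 steps of its class computed alike show a median of 28%, eight of ten between 25% and 29%: this step lies at the lower edge of that span, within a point of its end. These steps split at their median reaction energy, -28.2 kcal/mol: the more downhill half has its saddle points at a median of 27%, the other half at 28%: within a point of each other: in this class the two halves do not part; this step is of the more downhill half. Three classes, computed alike and ordered by their median reaction energies, each with that median and, behind it, the median of how far the bonds have come at its saddle points: 120 steps of the kind an epoxidation of an alkene by a peracid (the Prilezhaev reaction): -52.6 kcal/mol, 28%; this step's own class, 94 steps: -28.2 kcal/mol, 28%; 408 steps of the kind a cheletropic loss of sulfur dioxide from a 3-sulfolene to a diene: +1.1 kcal/mol, 54%. A next step of this step's class has 3 points to allow for around the class's median: eight of ten or more of its steps keep within that. At the more reliable ωB97M-V/def2-TZVP the median reaction energy for the cheletropic loss of sulfur dioxide from a 3-sulfolene to a diene would be about +14 kcal/mol in place of +1.1 kcal/mol.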